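Notes for later, on the ring with the silyl arm. The starting ring is six-membered, four carbons and two nitrogens: `C[Si](C)(C)C[C:4]1=[CH:2][CH2:8][N:1]=[N:5][C@H:3]1C`. N1 and N5 are joined by a double bond, and so are C4 and C2. C3 carries a methyl group and one hydrogen, and its ring neighbours are N5 and C4. C8 is a plain methylene, bonded to N1 and C2. C4, next door to C3, carries the trimethylsilylmethyl group. The remaining ring carbon, C2, has one hydrogen and no group of its own.

The step as drawn: `C[Si](C)(C)C[C:4]1=[CH:2][CH2:8][N:1]=[N:5][C@H:3]1C>>C[Si](C)(C)C/[C:4](=[CH:3]/C)[CH:2]=[CH2:8].[N:5]#[N:1]`. As drawn, from left to right, this step is a retro-Diels-Alder loss of dinitrogen from a 3,6-dihydropyridazine to a diene.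

Reading the two sides against each other, two bonds break, C3-N5 and C8-N1. N1 and N5 leave as dinitrogen, their double bond rising to a triple bond. C4-C2 drops to a single bond. C3-C4 and C2-C8 each rise to a double bond. On the carbon side, the methyl group of C3 and the silyl arm of C4 both end up on the new double bond between those two atoms.

Three things to work out: the height of the climb, the place of the transition state, and the order of C3-N5 and C8-N1. For all of this, the level is B3LYP-D3(BJ)/def2-SVP in the gas phase and the energies are given in electronic energy, unless something else is named; a barrier is counted from the minimum at the reactant end of the path. Also, by bond order is meant the Wiberg bond order in the IAO basis.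

Watch C3-N5 and C8-N1 on the way: at 1% of the stretch of the path in which the bonds change the electronic energy at B3LYP-D3(BJ)/def2-SVP in the gas phase is 3.3 kcal/mol above the minimum at the reactant end of the path, with C3-N5 at 1.56 Å (bond order 0.89), C8-N1 at 1.55 Å (0.92).

Where does the transition state lie? The transition state comes at 31% of the stretch of the path in which the bonds change. Judged by how far the bond changes have come, the transition state is central.

The climb to it comes out as a barrier of 13.0 kcal/mol in electronic energy above the minimum at the reactant end of the path at B3LYP-D3(BJ)/def2-SVP in the gas phase. Beside that stands a barrier of 17.2 kcal/mol in electronic energy above the minimum at the reactant end of the path at ωB97M-V/def2-TZVP//B3LYP-D3(BJ)/def2-SVP in the gas phase.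

Do C8-N1 and C3-N5 change together, or one after the other? Along the path C8-N1 and C3-N5 change together. And which of the two has come further at the transition state? At the transition state, C8-N1 and C3-N5 are about equally far along. The path runs in one stage.

Back to C3 and C8 and their bonds to nitrogen: at 74% of the stretch of the path in which the bonds change the electronic energy at B3LYP-D3(BJ)/def2-SVP in the gas phase is 6.1 kcal/mol below the minimum at the reactant end of the path, with C3-N5 at 2.29 Å (bond order 0.13), C8-N1 at 2.30 Å (0.12).

At 74% of that stretch the path is not yet at its end: the energy there lies 23.7 kcal/mol above the minimum at the product end of the path. The step as a whole has a reaction energy of -29.8 kcal/mol in electronic energy between the minima at the two ends of the path at B3LYP-D3(BJ)/def2-SVP in the gas phase.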